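`C/[CH:1]=[CH:6]/[CH-:5][N+:4](c1ccc(C#N)cc1)=[CH2:9]>>C[C@H:1]1[CH2:9][N:4](c2ccc(C#N)cc2)[CH:5]=[CH:6]1`

`C/[CH:1]=[CH:6]/[CH-:5][N+:4](c1cccc(Cl)c1)=[CH2:9]>>C[C@@H:1]1[CH2:9][N:4](c2cccc(Cl)c2)[CH:5]=[CH:6]1`

One class holds both reactions shown: taken from left to right as drawn, either one is a 1,5-electrocyclisation of a C-vinyl azomethine ylide.

One change separates the two: the 4-cyanophenyl member has a 4-cyanophenyl group on N4, and the 3-chlorophenyl member has a 3-chlorophenyl group there.

Left-hand side: an open chain. N4 carries the formal positive charge, with a double bond to the methylene carbon C9 and a single bond to C5, which carries the formal negative charge. C5 is singly bonded to C6, C6-C1 is a double bond, and C1 bears a methyl group.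

Right-hand side: a neutral ring with five members, one of them nitrogen. The new bond is C9-C1, and it closes the ring N4, C5, C6, C1, C9. C5-C6 rises to a double bond. C6-C1 drops to a single bond, and so does N4-C9. The formal charges on N4 and C5 are gone.

The varied aryl group stands directly on N4 on both sides, so it sits on an atom whose bonds change and next to C5 and C9. Its cyano group or chlorine is further off, on the benzene ring: para to the carbon attached to N4 in the 4-cyanophenyl member, meta to it in the 3-chlorophenyl member.

Both reaction energies are defined alike: the difference between the reactant and the product, each at its lowest located minimum, with the left-hand side subtracted; what is compared throughout is the reaction energy at B3LYP-D3(BJ)/def2-SVP in the gas phase; lower means further towards the negative; at 1.0 kcal/mol or less apart, two reaction energies are too close to call; neither kind of energy has structures of its own: structures and harmonic frequencies are those of B3LYP-D3(BJ)/def2-SVP; the conditions behind a free energy are an ideal gas at 1 atm for each molecule, and 298.15 K.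

The 4-cyanophenyl member has a reaction energy of -45.1 kcal/mol in electronic energy, the 3-chlorophenyl member one of -42.7 kcal/mol: a difference of 2.4 kcal/mol, and the 4-cyanophenyl member lies lower.

The reaction energies in free energy are -41.5 kcal/mol (the 4-cyanophenyl member) and -39.2 kcal/mol (the 3-chlorophenyl member); the two differ by 2.3 kcal/mol, with the 4-cyanophenyl member the lower.

Run the 3-chlorophenyl member's reaction forwards and the 4-cyanophenyl member's backwards, on paper: the energy of that exchange is the 3-chlorophenyl member's reaction energy less the 4-cyanophenyl member's.

The shifts from electronic energy to free energy are +3.6 kcal/mol (the 4-cyanophenyl member) and +3.5 kcal/mol (the 3-chlorophenyl member): the difference goes from +2.4 kcal/mol to +2.3 kcal/mol, a change of 0.1 kcal/mol.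

For this class the count runs over 154 pairs, which draw on 112 reactions: this change of the kind of energy shifts a reaction energy by 2.7 kcal/mol and the difference within a pair by 0.3 kcal/mol, median sizes; in eight pairs out of ten the difference changes by at most 0.8 kcal/mol; 132 pairs can be ranked in electronic energy, and in free energy the ranking is unchanged in 125, reversed in none and lost, as too close, in 7; this pair was itself counted for the class.

Looking ahead to the next pair of this class, the difference in electronic energy is kept as the estimate in free energy, with 0.8 kcal/mol either way covering eight cases out of ten; in 125 of the 132 ranked pairs the lower member stays the same; single reaction energies are shifted at least twice as much, 2.7 kcal/mol against 0.3 kcal/mol in the median; whether the harmonic treatment is right in itself, these counts do not say.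

This pair: a change of 0.1 kcal/mol in the difference, within the 0.8 kcal/mol that covers eight pairs in ten; in electronic energy as in free energy, the lower reaction energy belongs to the 4-cyanophenyl member.

How often such an estimate holds was counted on some computed cases of the class; for further cases it may hold less often.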